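For the step `C[CH:4]=[CH2:2].C[NH:7][CH3:8]>>C[N:7]=[CH2:8].C[CH2:4][CH3:2]`, which bonds change between which atoms, and how far and which way is its barrier corrected? At the saddle point the bonds change in a ring of six reacting atoms, which runs C2, H8, C8, N7, H7, C4 and back to C2. The steps of one class all share one pattern of changing bonds between the same elements; in this step two carbon-hydrogen bonds form, a carbon-hydrogen bond breaks, a hydrogen-nitrogen bond breaks, a carbon-nitrogen single bond becomes a double bond and a carbon-carbon double bond becomes a single bond; the members are steps that start from two molecules, taken from a public data set and computed anew. The class takes in which changing bonds share an atom and leaves out all else in a structure; in size the members go up to 10 non-hydrogen atoms. One partner is propene: C4-C2 is its double bond, C4 bears one hydrogen and a methyl group, and C2 is a methylene end with two hydrogens. The other partner is dimethylamine: N7 bears H7, a methyl group and the methyl carbon C8, and C8 bears H8 and two further hydrogens. On the amine side, N7-H7 breaks, C8-H8 breaks, and C8-N7 rises to a double bond. On the propene side, H7-C4 forms at the carbon that bears the methyl group, H8-C2 forms at the methylene end, and C4-C2 drops to a single bond. The products are an imine, in which N7 bears a methyl group and the new double bond to the methylene end C8, and propane, in which C4 and C2 each carry one new hydrogen. In this class two molecules meet at the saddle point; its barriers here are measured from the separated molecules, at B3LYP-D3(BJ)/def2-SVP, gas phase, on that level's own geometries and harmonic frequencies. Vibrations keep half a quantum each even at absolute zero: the zero-point energy; its change on the way to the saddle point goes into the barrier. This step's barrier is 35.9 kcal/mol in electronic energy and 32.8 kcal/mol with zero-point energy: a correction of -3.1 kcal/mol. The class is counted over 51 steps: their median correction is -3.2 kcal/mol, and four in five of them fall between -3.7 kcal/mol and -2.8 kcal/mol; the step told here lies inside that range. On a further step of the class take 3.2 kcal/mol off the electronic barrier and keep a margin of 0.5 kcal/mol: that held in at least four of five counted steps. Here: 35.9 kcal/mol less 3.2 kcal/mol leaves 32.7 kcal/mol, against 32.8 kcal/mol computed: 0.1 kcal/mol apart, inside the margin. With the geometries unchanged, a better level, ωB97M-V/def2-TZVP, gives this step an electronic barrier of 45.8 kcal/mol.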